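The question: which bonds change in the step `N#Cc1cccc([C@@H:2]2[CH2:4][C:9](=O)[O:7]2)c1>>N#Cc1cccc([CH:2]=[O:7])c1.O=[C:9]=[CH2:4]`, and how far does its computed barrier depend on the kind of calculation? As drawn, from left to right, this step is a [2+2] cycloreversion of a beta-lactone to a ketene and a carbonyl compound. C2 is the substituted ring carbon: it carries one hydrogen, a benzene ring with a cyano group meta to the point of attachment, and the ring oxygen O7, and it is the one stereocentre in the drawing. Next to C2 stands C4, a methylene carbon with two hydrogens and no other substituent. C4 is joined to C9, the carbonyl carbon of the lactone, which bears the exocyclic oxygen and is joined to O7. The ring atoms run C2, C4, C9, O7 and back to C2, and the ring has four members. The cyano group is attached to no atom of this ring: the carbons of the benzene ring stand between it and C2. Two bonds break. One is C4-C2, between the methylene carbon and the aryl-bearing carbon. The other is O7-C9, between the ring oxygen and the carbonyl carbon. These two bonds share no atom, and no pair of atoms that is unbonded in the lactone becomes bonded. C2-O7 rises to a double bond, which gives the aldehyde `N#Cc1cccc([CH:2]=[O:7])c1`: C2 now bears its hydrogen, the aryl group and that double bond, and the stereocentre is gone. C4-C9 rises to a double bond, which gives `[CH2:4]=[C:9]=O`, with C4 retaining its two hydrogens and C9 its exocyclic oxygen. No bond of the benzene ring or of the cyano group changes. The geometries come from B3LYP-D3(BJ)/def2-SVP; the barriers, electronic energies in the gas phase, count from the reactant at its lowest located minimum. From B3LYP-D3(BJ)/def2-SVP to B3LYP-D3(BJ)/def2-TZVP this step's barrier goes from 47.2 kcal/mol to 44.5 kcal/mol: by -2.7 kcal/mol. The class's own record, 161 steps computed alike: a median move of -2.7 kcal/mol, eight of ten from -3.6 kcal/mol to -2.3 kcal/mol: this step lies inside that span. What to allow for on a next step of this class computed alike: 0.9 kcal/mol around the barrier at B3LYP-D3(BJ)/def2-SVP with the class's median added, as in eight of ten or more of these steps. On this step itself 47.2 kcal/mol with the median added gives 44.5 kcal/mol, 0.0 kcal/mol from the 44.5 kcal/mol at B3LYP-D3(BJ)/def2-TZVP: within that allowance. This step's barrier is better taken from ωB97M-V/def2-TZVP, which on the same geometries gives 54.3 kcal/mol.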